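How high is the barrier for turning the carbamate on this molecule? Begin with the drawing: `Cc1cc(N2CCN(C)CC2)c2[nH]c(N[C@H](CC#N)c3cccc(OC4C[CH2:5][N:4]([C:2](=[O:1])[O:3]C)[CH2:6]C4)c3)nc2n1`. OrbMol v2, a neural network potential, gave the structures and energies. Find the piperidine ring first. Its nitrogen, N4, carries the carbonyl carbon C2, and C2 holds the carbonyl oxygen O1 along with O3, which bears a methyl group. The ring carbons C5 and C6 flank N4. On the opposite side of that ring an ether oxygen leads to a benzene ring, and from there a carbon bearing a cyanomethyl arm links through an amine nitrogen to a fused imidazole and pyridine core, which carries a methyl group and a methylpiperazine. All of that sits away from the labelled atoms. The motion is a rotation about the carbon-nitrogen bond of a carbamate. Which ring carbon faces O1 at each end, and do the two ends count as different? At the outset C6 stands on the side of O1, and at the finish C5 does. The drawing makes C6 and C5 equivalent in connectivity, but with the distant stereocentre the two ends are, strictly, diastereomeric rotamers. What happens to the bond and to N4 on the way up? At the outset C2-N4 is 1.35 Å, at the top 1.42 Å, at the finish 1.35 Å. The total of the bond angles around N4 reads about 335° at the top, against 360° at the outset and 360° at the finish. At the top both groups on N4 lean toward O1, one on each face of the carbonyl plane. At the top the dihedral angle O1-C2-N4-C5 comes to 62°; it is about -175° at the outset and about 5° at the finish. The torsion angle O1-C2-N4-C6 reads -65° at the top, against about 0° at the outset and about 180° at the finish. And the other bonds at C2? C2-O1 is 1.22 Å at the outset, 1.21 Å at the top and 1.21 Å at the finish. At the top C2-O3 comes to 1.34 Å; it is 1.35 Å at the outset and 1.36 Å at the finish. Now for the energies. The scale is gas-phase electronic energy, and a barrier counts from the start, unless said otherwise. The turn costs a climb of 16.7 kcal/mol in electronic energy to the saddle point, and the same step carries a free energy barrier of 17.0 kcal/mol (298 K, Grimme). Only one starting conformer was followed. Do the two ends sit level? Start and end differ by 0.1 kcal/mol in electronic energy and count as level. Is there a second way over? A second saddle point, with the pyramid at nitrogen inverted, was not sought. What of the whole step once heat is counted? The free energy of the step comes to 0.0 kcal/mol. The potential's model is ωB97M-V/def2-TZVPD.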